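What separates the open structure on the left of this step from the ring on the right? The step as drawn is `CC(C)(C)c1ccc(cc1)-c1cc(C(O)=O)c(N(C(c2cc(S(=O)(=O)N3c4c(cc(cc4)Cl)CC3)ccc2)=O)C[CH:5]=[CH2:3])[c:9]c1>>OC(c1c2N(C(=O)c3cccc(c3)S(=O)(N3c4ccc(cc4CC3)Cl)=O)C[C@H:5]([CH2:3])[c:9]2cc(c1)-c1ccc(cc1)C(C)(C)C)=O`. As drawn, the step is a closure of a five-membered ring by an aryl radical onto an allyl group.

Begin with the atoms. C9 is a carbon of the central benzene ring and carries no hydrogen as drawn. Its neighbours are a ring carbon bearing hydrogen and the ring carbon bearing the nitrogen. That nitrogen holds the allyl group and an aroyl group with a sulfonamide on it; the carboxylic acid group stands on the adjacent ring carbon on the other side. C5-C9 forms as the new bond. C5 is the inner carbon of the allyl double bond and C3 is its terminal carbon; C3-C5 becomes single. In the product C3 is a radical methylene carbon outside the ring, and C5 is a stereocentre. The ring that closes holds five atoms, among them the nitrogen and two carbons of the benzene ring.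

How close do the two carbons stand at the saddle point, and how far has the double bond lengthened there? The allyl double bond shows C3-C5 measuring 1.33 Å at the reactant end of the path. The transition state presents a C5-C9 distance of 2.29 Å at the saddle, alongside a C3-C5 distance of 1.35 Å in the transition state. The finished ring has C5-C9 measuring 1.52 Å in the path's last minimum, alongside a C3-C5 distance of 1.48 Å at the product end of the path.

How high is the climb, and where does the step finish? For the energies, the zero is the minimum on the reactant side, with gas-phase free energy (1 atm, 298 K, Grimme's treatment of low modes). OrbMol v2 (a neural network potential) yielded geometries and energies. The computation shows a barrier of 2.5 kcal/mol. Closing the ring comes with a reaction energy of -33.7 kcal/mol from start to end of the path. The barrier belongs to one initial conformer. The potential approximates ωB97M-V in def2-TZVPD.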